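How high is the barrier of the step `[c:3]1(-c2nc([C@H]3CN(C(C4CCC4)=O)CCC3)on2)ccc[c:1]([cH:5]1)OC.[CH3:6]>>c1(noc([C@H]2CN(CCC2)C(=O)C2CCC2)n1)[C:3]1C=CC=[C:1]([C@H:5]1[CH3:6])OC`, and how long is the forming bond C5-C6 at its transition state?

On seeing the structures, the forecaster reasoned that the new carbon-carbon bond would more than repay what the ring gives up. That reasoning should mean a step that releases energy and has an early transition state. In the substrate, C1 bears the methoxy group, C3 bears the oxadiazole ring, and C5, the ring carbon between them, bears a hydrogen. The forecaster pictured methyl addition to plain benzene as the reference case. The forecaster reasoned that attack at C5 would put the unpaired electron on both flanking carbons and on the carbon para to C5. The oxadiazole ring was expected to delocalize the spin on C3. The oxygen lone pair was expected to give some further help at C1. The forecaster judged this the most favorable pattern for the ring. The forecaster argued that the electron-withdrawing oxadiazole ring would slightly help a mildly nucleophilic radical. The methoxy group was thought to add little at the saddle point. The early transition state should capture part of the product stabilization. The forecaster assumed that the lone hydrogen on C5 would leave the carbon open to attack. The piperidine amide was expected to be too remote to have any real effect. The forecaster concluded that the barrier would lie a little below that of benzene. The forming bond C5-C6 was expected to be long at an early transition state.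

The drawing shows an attack of a small carbon radical at a carbon of a six-membered aromatic ring.

Gas-phase electronic energy is meant, measured from the isolated molecules.

The origin of coordinates and energies is OrbMol v2, a neural network potential.

For the height of the step, the calculation gives a 4.4 kcal/mol barrier. A single starting conformer stands behind the barrier.

The blind forecast of 7.5 kcal/mol for the barrier proved 3.1 kcal/mol too high.

The energy balance of the step is a -24.6 kcal/mol reaction energy between the separated, relaxed molecules of both sides.

Now the geometry. C5-C6 forms, while C3-C5 and C1-C5 drop to single bonds in the drawn product. The reactant has C3-C5 of length 1.38 Å in the path's first minimum and a C1-C5 distance of 1.39 Å at the reactant end. The optimised product has C3-C5 measuring 1.50 Å at the product end, a C1-C5 distance of 1.50 Å at the product end of the path and a C5-C6 distance of 1.55 Å in the path's last minimum. The transition state has a C3-C5 separation of 1.41 Å at the saddle point and a C1-C5 distance of 1.41 Å in the transition state. The forming bond there shows C5-C6 at 2.25 Å in the transition state.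

The forecast of 2.29 Å for C5-C6 proved 0.04 Å too long. The potential was fitted to ωB97M-V with def2-TZVPD. A shift fitted to DFT on similar steps raised the energy of the separated reactants by four tenths of a kcal/mol.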